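In `Brc1ccc(/[CH:9]=[CH:8]\[CH2:4][O:1][C:6]#[N:3])cc1>>Brc1ccc([C@@H:9]([N:3]=[C:6]=[O:1])[CH:8]=[CH2:4])cc1`, a benzene ring with a bromine atom para to its point of attachment sits on C9, one end of a carbon-carbon double bond drawn with Z geometry. The other alkene carbon, C8, carries one hydrogen and the methylene carbon C4. On C4 stands O1, and O1 bears a cyano group in which C6 is triple-bonded to the terminal atom N3. The reactant is an allyl cyanate, and its chain of reacting atoms runs C9, C8, C4, O1, C6, N3. The two ends of this chain, C9 and N3, carry the bond that is new: N3-C9 forms, closing a ring of six atoms at the transition state, and O1-C4 breaks in the same step. C8-C9 drops to a single bond, and C4-C8 rises to a double bond. N3-C6 drops to a double bond, and C6-O1 rises to a double bond. The product is an isocyanate: C9, now a stereocentre, bears the nitrogen N3, and C4 is the terminal methylene of a new vinyl group.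

Of this reaction's class 47 reactions are computed by us and summarised on a card (the numbers of one class's reactions, counted together); each is, as drawn, a [3,3]-sigmatropic rearrangement of an allylic cyanate or thiocyanate to an isocyanate or isothiocyanate; all of them start from an allyl cyanate. From member to member of the card the (Z) group on the end carbon of the allyl part of the cyanate changes; as drawn they differ in nothing else. All energies here are electronic, at ωB97M-V/def2-TZVP//B3LYP-D3(BJ)/def2-SVP in the gas phase, and a barrier is measured from the minimum at the reactant end of the path. The card's barriers: median 18.9 kcal/mol; eight in ten from 13.8 kcal/mol to 21.0 kcal/mol. The card checks itself: one member is left out and estimated by the median of the rest, and so each in turn; the mean miss is 1.7 kcal/mol, and for 70% of the members the estimate comes within two kcal/mol. For this reaction, left out of the count, the card says 19.0 kcal/mol. The calculation on this reaction itself puts the barrier at 18.6 kcal/mol. Held against the range that eight in ten of the card's barriers fill, this barrier lies inside it. The estimate missed by 0.4 kcal/mol, too high; that is smaller than the card's mean error of 1.7 kcal/mol. At the saddle point, N3-C9: between 2.42 Å and 2.66 Å in eight of ten of the card's reactions, 2.52 Å by the card's estimate, 2.56 Å in the calculation; O1-C4: between 2.02 Å and 2.08 Å in eight of ten of the card's reactions, 2.04 Å by the card's estimate, 2.05 Å in the calculation.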